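Start with the groups on the reacting atoms. In `Cl[C:8]#[N+:7][N-:9]c1ccccc1`, a chain of three atoms, C8 at one end carries a chlorine and is triple-bonded to N7. N7 in the middle carries the formal plus charge, and N9 at the other end carries the formal minus charge and a plain phenyl ring. The partner, `Clc1cccc([C:5]#[CH:3])c1`, is a terminal alkyne: C3 carries its hydrogen, and C5 carries a phenyl ring with a chlorine meta to the alkyne. The chain offers two ends, C8 and N9, and the alkyne offers two ends, C3 and C5, which makes two possible pairings. The pairing drawn here puts the chlorine-bearing carbon onto the hydrogen-bearing alkyne carbon, and the nitrogen with the phenyl ring onto the alkyne carbon with the aryl ring. C8-C3 forms and N9-C5 forms in the same step. C8-N7 drops from a triple bond to a bond of the new ring, and C3-C5 does the same. The product, `Clc1cccc(-[c:5]2[n:9](-c3ccccc3)[n:7][c:8](Cl)[cH:3]2)c1`, has a new ring of five atoms, with C3, C5, N9, N7 and C8 joined in that order and no formal charge left on N7 or N9. We have computed 31 reactions of this reaction's class ourselves and counted them into a card (the numbers of one class's reactions, counted together); as drawn, each of them is a 1,3-dipolar cycloaddition of a nitrile imine to an alkyne; these reactions all pair a nitrile imine with a terminal alkyne; where a reaction has more than one path, the card counts the one that bonds the substituted carbon of the alkyne to the nitrogen end of the dipole; their size: 17 to 23 non-hydrogen atoms in all. Electronic energies throughout, at ωB97M-V/def2-TZVP//B3LYP-D3(BJ)/def2-SVP in the gas phase; barriers are measured from the separated molecules. 3.2 kcal/mol is the card's median barrier, and 1.7 kcal/mol to 7.0 kcal/mol holds eight of ten of its barriers. Estimating each member by the median of all the others gives a mean absolute error of 2.1 kcal/mol, and 55% of the members come out within two kcal/mol. This reaction's own estimate, made without it, is 3.5 kcal/mol. Computed for this reaction itself, the barrier is 1.7 kcal/mol. Held against the range that eight in ten of the card's barriers fill, this barrier lies at its lower edge, within 0.1 kcal/mol of that end. At 1.8 kcal/mol too high, the estimate's miss is about as large as the card's mean error of 2.1 kcal/mol. At the saddle point, C8-C3: between 2.26 Å and 2.34 Å in eight of ten of the card's reactions, 2.30 Å by the card's estimate, 2.34 Å in the calculation; N9-C5: between 2.55 Å and 2.81 Å in eight of ten of the card's reactions, 2.67 Å by the card's estimate, 2.75 Å in the calculation.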